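`CN(C)C(=O)[C@@:6]1([Se@@:9](C)=[O:7])CCC[CH2:3]1`

The drawn reactant holds a five-membered carbon ring. Its ring carbon C6 carries the dimethylamide group through the carbonyl carbon, and it also carries Se9, which bears a methyl group and the oxygen O7. Next to C6 in the ring stands C3, a ring methylene that holds H3. The reaction as drawn is `CN(C)C(=O)[C@@:6]1([Se@@:9](C)=[O:7])CCC[CH2:3]1>>CN(C)C(=O)[C:6]1=[CH:3]CCC1.C[Se:9][OH:7]`. As drawn, from left to right, this step is a selenoxide syn elimination. The H3-C3 bond breaks and the H3-O7 bond forms. The C6-Se9 bond breaks, Se9-O7 drops to a single bond, and C3-C6 rises to a double bond. The ring leaves as `CN(C)C(=O)[C:6]1=[CH:3]CCC1`, with the amide on the alkene carbon C6, and the selenium fragment leaves as `C[Se]O`.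

The forecaster reasoned that nothing ionic would have to form along the way. The selenoxide oxygen was thought to be strongly basic. The forecaster thought that the hydrogen on C3 could easily adopt the syn relationship. The forecaster expected conjugation of the new double bond with the amide carbonyl to ease the barrier. The forecaster therefore expected a low barrier and a ready reaction. The reaction itself should release electronic energy. The forecaster reasoned that a strong H3-O7 bond would replace a weak C6-Se9 bond, and that a conjugated cyclopentene would replace a high-energy selenoxide.

How high the saddle point stands is the first question for the calculation. Here the level is ωB97M-V/def2-TZVP//B3LYP-D3(BJ)/def2-SVP in the gas phase, energies are told in electronic energy and a barrier is measured from the reactant at its lowest located minimum, save where something else is named. The calculation gives a 31.0 kcal/mol barrier at ωB97M-V/def2-TZVP//B3LYP-D3(BJ)/def2-SVP in the gas phase, in electronic energy, above the reactant at its lowest located minimum. The blind forecast of 18.0 kcal/mol for the barrier in electronic energy above the reactant at its lowest located minimum at ωB97M-V/def2-TZVP//B3LYP-D3(BJ)/def2-SVP in the gas phase proved 13.0 kcal/mol too low.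

The minimum at the reactant end of the path is a second starting point for the count. Counted from there, the saddle point stands at a 23.2 kcal/mol barrier at ωB97M-V/def2-TZVP//B3LYP-D3(BJ)/def2-SVP in the gas phase, in electronic energy, above the minimum at the reactant end of the path.

Turning to the level of theory on the same geometries, the barrier in electronic energy above the reactant at its lowest located minimum in the gas phase, always with the saddle point and the minima on both sides as optimised at B3LYP-D3(BJ)/def2-SVP, comes to 25.2 kcal/mol at B3LYP-D3(BJ)/def2-SVP, 26.5 kcal/mol at B3LYP-D3(BJ)/def2-TZVP, 27.8 kcal/mol at PBE0-D3(BJ)/def2-TZVP, 30.7 kcal/mol at ωB97X-D/def2-TZVP and 31.0 kcal/mol at ωB97M-V/def2-TZVP. With B3LYP-D3(BJ)/def2-SVP as the reference, B3LYP-D3(BJ)/def2-TZVP//B3LYP-D3(BJ)/def2-SVP gives a barrier, counted from the reactant at its lowest located minimum, that is 1.3 kcal/mol higher, in electronic energy in the gas phase. Likewise, with B3LYP-D3(BJ)/def2-SVP as the reference, PBE0-D3(BJ)/def2-TZVP//B3LYP-D3(BJ)/def2-SVP gives a barrier, counted from the reactant at its lowest located minimum, that is 2.6 kcal/mol higher, in electronic energy in the gas phase. In the same comparison, with B3LYP-D3(BJ)/def2-SVP as the reference, ωB97X-D/def2-TZVP//B3LYP-D3(BJ)/def2-SVP gives a barrier, counted from the reactant at its lowest located minimum, that is 5.5 kcal/mol higher, in electronic energy in the gas phase.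

What remains is where the step leads. The step ends with a reaction energy of -16.2 kcal/mol at ωB97M-V/def2-TZVP//B3LYP-D3(BJ)/def2-SVP in the gas phase, in electronic energy, between the minima at the two ends of the path. It also shows a reaction energy of -18.9 kcal/mol at B3LYP-D3(BJ)/def2-SVP in the gas phase, in electronic energy, between the minima at the two ends of the path. It further shows a reaction energy of 2.1 kcal/mol at ωB97M-V/def2-TZVP//B3LYP-D3(BJ)/def2-SVP in the gas phase, in electronic energy, between the separate, relaxed molecules of the two sides. The blind forecast of -12.0 kcal/mol for the reaction energy in electronic energy between the separate, relaxed molecules of the two sides at ωB97M-V/def2-TZVP//B3LYP-D3(BJ)/def2-SVP in the gas phase proved 14.1 kcal/mol too low.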